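`C[C@H](c1ccc(F)cc1)[CH:3]=[O+:9][BH3-:1]`

A: Start with the drawing. C3 carries one hydrogen, a double bond to O9 and a stereocentre bearing a methyl group and a fluorophenyl ring. O9 is formally positive and is also bonded to B1, which is formally negative and holds three hydrogens, H1 among them.

B: And the change itself?

A: The reaction as drawn is `C[C@H](c1ccc(F)cc1)[CH:3]=[O+:9][BH3-:1]>>C[C@H](c1ccc(F)cc1)[CH2:3][O:9][BH2:1]`.

The step drawn here, read from left to right, is a hydride shift from boron to carbon in the Lewis adduct of a borane and a carbonyl compound.

A: H1-C3 forms and B1-H1 breaks, while C3-O9 drops to a single bond.

B: What would one expect from the structures alone?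

A: The forecaster reasoned that C3 stood open to the hydride, with a single substituent beside it. The forecaster judged the aryl ring and its fluorine too remote to matter. The forecaster argued that a hydride donor held beside an electrophilic carbon should need only a small distortion, and it expected a low barrier.

B: And the overall energy?

A: The forecaster reasoned that a weak boron-hydrogen bond and a dative link would be traded for a strong carbon-hydrogen bond and a true oxygen-boron single bond. It expected the charge separation to vanish and the step to run strongly downhill.

B: Then we need a convention.

A: Here it is: unless something else is named, an energy here is an electronic energy at ωB97M-V/def2-TZVP on geometries from B3LYP-D3(BJ)/def2-SVP in the gas phase, and a barrier is counted from the reactant at its lowest located minimum.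

B: How high is the saddle point?

A: The calculation finds a barrier in electronic energy above the reactant at its lowest located minimum at ωB97M-V/def2-TZVP//B3LYP-D3(BJ)/def2-SVP in the gas phase that comes to 13.6 kcal/mol. On the height of the climb, the blind forecast of 8.0 kcal/mol for the barrier in electronic energy above the reactant at its lowest located minimum at ωB97M-V/def2-TZVP//B3LYP-D3(BJ)/def2-SVP in the gas phase lies 5.6 kcal/mol under the calculated value.

B: Now the vibrations.

A: Zero-point correction brings a barrier in electronic energy with zero-point energy above the reactant at its lowest located minimum at ωB97M-V/def2-TZVP//B3LYP-D3(BJ)/def2-SVP in the gas phase that comes to 12.7 kcal/mol.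

B: What is the enthalpy of activation?

A: It is the heat content of the saddle point minus that of the reactant, with vibrational and thermal energy included.

B: And its value here?

A: The saddle point stands at a barrier in enthalpy above the reactant at its lowest located minimum at ωB97M-V/def2-TZVP//B3LYP-D3(BJ)/def2-SVP in the gas phase that comes to 12.4 kcal/mol.

B: Free energy?

A: The harmonic treatment yields a barrier in free energy (harmonic, 1 atm) above the reactant at its lowest located minimum at ωB97M-V/def2-TZVP//B3LYP-D3(BJ)/def2-SVP in the gas phase that comes to 13.1 kcal/mol. The low modes after Grimme bring a barrier in free energy (low modes after Grimme, 1 atm) above the reactant at its lowest located minimum at ωB97M-V/def2-TZVP//B3LYP-D3(BJ)/def2-SVP in the gas phase that comes to 13.1 kcal/mol.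

B: And the standard state?

A: The harmonic figure becomes a barrier in free energy (harmonic, 1 M) above the reactant at its lowest located minimum at ωB97M-V/def2-TZVP//B3LYP-D3(BJ)/def2-SVP in the gas phase that comes to 13.1 kcal/mol. The Grimme treatment has a barrier in free energy (low modes after Grimme, 1 M) above the reactant at its lowest located minimum at ωB97M-V/def2-TZVP//B3LYP-D3(BJ)/def2-SVP in the gas phase that comes to 13.1 kcal/mol.

B: Same geometries, other levels?

A: On the geometries optimised at B3LYP-D3(BJ)/def2-SVP, the saddle point's and those of the minima on both sides, the barrier in electronic energy above the reactant at its lowest located minimum in the gas phase comes to 15.2 kcal/mol at B3LYP-D3(BJ)/def2-SVP, 14.6 kcal/mol at B3LYP-D3(BJ)/6-31G(d), 13.2 kcal/mol at PBE0-D3(BJ)/def2-TZVP, 14.8 kcal/mol at ωB97X-D/def2-SVP and 13.6 kcal/mol at ωB97M-V/def2-TZVP.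

B: Measured against the geometry's own level?

A: Taking them in turn, in electronic energy in the gas phase, the change from B3LYP-D3(BJ)/def2-SVP to B3LYP-D3(BJ)/6-31G(d)//B3LYP-D3(BJ)/def2-SVP moves the barrier, counted from the reactant at its lowest located minimum, by 0.6 kcal/mol, which counts as about the same. Then, in electronic energy in the gas phase, the change from B3LYP-D3(BJ)/def2-SVP to PBE0-D3(BJ)/def2-TZVP//B3LYP-D3(BJ)/def2-SVP lowers the barrier, counted from the reactant at its lowest located minimum, by 2.0 kcal/mol. Lastly, in electronic energy in the gas phase, the change from B3LYP-D3(BJ)/def2-SVP to ωB97X-D/def2-SVP//B3LYP-D3(BJ)/def2-SVP moves the barrier, counted from the reactant at its lowest located minimum, by 0.4 kcal/mol, which counts as about the same.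

B: Where does the step lead?

A: The path has a reaction energy of -37.4 kcal/mol in electronic energy between the minima at the two ends of the path at ωB97M-V/def2-TZVP//B3LYP-D3(BJ)/def2-SVP in the gas phase. It also has a reaction energy of -37.0 kcal/mol in electronic energy between the minima at the two ends of the path at B3LYP-D3(BJ)/def2-SVP in the gas phase. The step has a reaction energy of -38.6 kcal/mol in electronic energy between the separate, relaxed molecules of the two sides at ωB97M-V/def2-TZVP//B3LYP-D3(BJ)/def2-SVP in the gas phase.

The blind forecast of -40.0 kcal/mol for the reaction energy in electronic energy between the separate, relaxed molecules of the two sides at ωB97M-V/def2-TZVP//B3LYP-D3(BJ)/def2-SVP in the gas phase lies 1.4 kcal/mol under the calculated value and counts as a hit.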